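Two bonds have to be made and none has to be broken outright in `Cl[C:8]([CH:3]=[C:10]=[O:5])=[O:1].C[C:7](c1c(F)c(F)c(F)c(F)c1F)=[O:2]>>C[C@:7]1(c2c(F)c(F)c(F)c(F)c2F)[O:1][C:8](Cl)=[CH:3][C:10](=[O:5])[O:2]1`: O1-C7 and C10-O2 are the new bonds. The rest is bookkeeping of double bonds, and I work through it the way I check any ring-forming scheme, atom by atom.

Take the ketene partner `[O:5]=[C:10]=[CH:3][C:8](=[O:1])Cl` as drawn. C8 carries the chlorine and has a double bond to O1. C3 carries the one hydrogen and joins C8 to C10. C10 has double bonds to both C3 and O5. The other partner, `C[C:7](=[O:2])c1c(F)c(F)c(F)c(F)c1F`, is a ketone: C7 has a double bond to O2 and carries a methyl group and a pentafluorophenyl group.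

Now the product. O1 stays on C8 and gains C7 as a new neighbour. O2 stays on C7 and gains C10 as a new neighbour. C7 ends up with four single bonds, to the methyl group, the pentafluorophenyl group, O1 and O2, and it is a stereocentre as drawn. For the valences to come out right, C7-O2 drops to a single bond. O1-C8 drops to a single bond, C3-C10 drops to a single bond, and C8-C3 rises to a double bond. The chlorine stays on C8. O5 stays on C10, and O5-C10 is drawn double on both sides of the arrow.

The product holds a six-membered ring. Walking round it from C7 gives O1, C8, C3, C10, O2 and back to C7. I read this as a ring-building step: two partners in, one product out, no by-product to wash away.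

So how high is the pass between the two partners and this ring?

Energies are electronic, at B3LYP-D3(BJ)/def2-SVP; the barrier is counted from the complex of the two partners; each number in a solvent rests on single points at the gas-phase geometries and is set against the gas phase; 0.5 kcal/mol or less counts as about the same. For this step the calculation finds a barrier of 11.3 kcal/mol in the gas phase. Acetonitrile lowers the barrier by 0.6 kcal/mol in the conductor-like model and lowers it by 1.5 kcal/mol in SMD. Toluene lowers the barrier by 0.3 kcal/mol in the conductor-like model and lowers it by 1.0 kcal/mol in SMD: the first counts as about the same as in the gas phase. Between the two solvents in the conductor-like model the barrier differs by 0.3 kcal/mol, which counts as about the same. Charges are IAO charges. The labelled atoms are O1 and C8 of the acid chloride carbonyl, C3, C10 and O5 of the ketene end, and C7 and O2 of the ketone carbonyl; at them O1-C7 and C10-O2 form, C8-C3 rises to a double bond, and O1-C8, C3-C10 and C7-O2 each drops to a single bond. Signs aside, the labelled atoms bear about as much charge at the transition state as at the reactant end of the path. Of every 100 steps computed alike whose labelled atoms bear about as much charge, signs aside, at the transition state, acetonitrile in the conductor-like model lowers the barrier in 46, leaves it about the same in 36 and raises it in 18: this step is one of the 46 with the lower barrier; in SMD acetonitrile lowers this step's barrier.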